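`C/[C:6]([CH-:4][N+:1]#[C:5]c1cccc(C#N)c1)=[N:7]\C1CC1`

Is C5-N7 the one bond to be made, and does any bond have to be broken, in `C/[C:6]([CH-:4][N+:1]#[C:5]c1cccc(C#N)c1)=[N:7]\C1CC1>>C[c:6]1[cH:4][n:1][c:5](-c2cccc(C#N)c2)[n:7]1C1CC1`?

The step drawn here, read from left to right, is a ring closure of a C-imidoyl nitrile ylide to an imidazole.

C5-N7 is the one bond drawn as new, and no bond is drawn as broken. The two atoms of that bond stand apart in the reactant, at the two ends of an open chain.

What sits at these two ends? C5 carries a phenyl ring with a cyano group in the meta position, and a triple bond joins it to N1, which bears a formal positive charge. N7 carries a cyclopropyl group, and a double bond joins it to C6.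

What lies between the two ends? N1 is joined to C4, a carbon with one hydrogen and a formal negative charge. C4 is joined to C6, which also carries a methyl group. The chain runs C5, N1, C4, C6, N7.

Which bonds already present change their drawn order? Written with alternating bonds, the product has a double bond at C5-N1, down from the triple bond. C6-N7 drops to a single bond, and C4-C6 rises to a double bond.

What is new in the product? C5-N7 closes a five-membered ring, and both formal charges are gone from the drawing. C5 now bears N1, N7 and the phenyl ring, and N7 bears C5, C6 and the cyclopropyl group.

The geometries come from B3LYP-D3(BJ)/def2-SVP; the barriers, electronic energies in the gas phase, count from the reactant at its lowest located minimum.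

-1.0 kcal/mol: by so much this step's barrier moves from B3LYP-D3(BJ)/def2-SVP, 2.3 kcal/mol, to ωB97M-V/def2-TZVP, 1.3 kcal/mol.

In its class 77 steps are computed alike, median move -0.5 kcal/mol; the middle eight tenths reach from -1.1 kcal/mol to +1.0 kcal/mol: this step lies inside that span.

A small median move, -0.5 kcal/mol: the allowance is what to mind; take what B3LYP-D3(BJ)/def2-SVP gives for the barrier of a next step computed alike, add the class's median, and the result estimates the ωB97M-V/def2-TZVP barrier within an allowance of 1.5 kcal/mol: in the class itself that held for eight of ten or more of the steps.

Taken as it is, this step's barrier at B3LYP-D3(BJ)/def2-SVP misses the one at ωB97M-V/def2-TZVP by 1.0 kcal/mol; adding the median gives 1.8 kcal/mol and leaves 0.5 kcal/mol: within the allowance.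

None of the 77 steps counted is this step.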